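I start where the forecaster started. It saw the structures, the bonds that change, the level, the medium and what was asked. It saw nothing of the calculation: not one energy, not one length, not one charge. So I begin with the drawing as well. The drawing is this: `c1cc[n:2]cc1.C1CC1[CH2:4][Br:1]>>c1cc[n+:2]([CH2:4]C2CC2)cc1.[Br-:1]`.

As drawn, from left to right, this step is a Menshutkin-type alkylation of an azine at nitrogen by an alkyl halide.

Partner A is `c1cc[n:2]cc1`, which bears N2, and partner B is `[Br:1][CH2:4]C1CC1`, which bears Br1 and C4. Partner A is a six-membered ring. N2 is one of its ring atoms. Partner B carries a three-membered ring. On that ring sits a methylene carbon, C4, and C4 bears Br1. Two things change. N2-C4 forms. C4-Br1 breaks. Both partners are neutral as drawn. The right side has a cation, with the formal charge on N2, and a bromide anion.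

Now the forecast, one line at a time. The forecaster pictured N2 attacking C4 from the side opposite Br1. It reasoned that charge would be created from neutral partners. It expected the polar medium to stabilise the transition state and the products strongly. The forecaster judged C4 a primary carbon open to a backside approach. It thought the compact ring beside C4 would get in the way of N2 only slightly. The forecaster argued that the bent bonds of that ring could donate electron density to C4. That donation should make the barrier a little smaller than for a plain unbranched primary bromide. The forecaster judged partner A a moderately good nucleophile. It concluded with one figure for the barrier. For the lengths it expected the usual values of this kind of displacement. It expected the carbon-bromine bond to be stretched and the nitrogen-carbon bond to be still long. The forecaster judged bond making and bond breaking to be comparably advanced, and it concluded that the transition state would be central.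

Now the calculation. I take geometry before energy, and I commit to that order. The bond that breaks comes up for inspection now. I need a yardstick for it. The calculation has C4-Br1 at 2.01 Å at the reactant end of the path. The saddle point then shows C4-Br1 at 2.56 Å at the transition state. The forecast of 2.48 Å for C4-Br1 is 0.08 Å shorter than the calculated value and counts as a hit.

Next, the bond that forms. I fix its end point: N2-C4 at 1.50 Å at the product end of the path. The optimised saddle point has N2-C4 at 2.37 Å at the transition state. The forecast of 2.12 Å for N2-C4 is 0.25 Å shorter than the calculated value.

What about the line through the three reacting atoms? The saddle point has an angle N2-C4-Br1 of 155° at the transition state. I move on.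

Lengths alone do not tell me how far each bond has come. For that I want bond orders. The charges are IAO charges and the bond orders are of Wiberg's kind, in the IAO basis, at B3LYP-D3(BJ)/ma-def2-SVP (with p functions on hydrogen). The computed structure carries an N2-C4 bond order of 0.21 at the transition state and a C4-Br1 bond order of 0.43. I turn those into progress. N2-C4 has covered 22% of the way to its product bond order. C4-Br1 has covered 54% of the way to its product bond order. On average the two forming and breaking bonds stand at 38% of their change in bond order. At the transition state, C4-Br1 is further along than N2-C4. Bond making and bond breaking are thus less evenly advanced than the forecaster expected. Along the path the bonds change in one stage. The blind forecast that the transition state would be central does not hold: this is an early transition state.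

Now charge. I look at the atom that departs, on both sides of the comparison. The calculation has -0.17 e on Br1 at the reactant end of the path and -0.66 e on Br1 at the transition state. Then the partners as wholes. Partner A has given up 0.17 e of charge at the transition state, and partner B has taken up 0.17 e of charge at the transition state.

The orbitals are a quick check, and I make it. The gap from the HOMO of partner A to the LUMO of partner B at B3LYP-D3(BJ)/ma-def2-SVP (with p functions on hydrogen), 6.8 eV, is larger than the gap from the HOMO of partner B to the LUMO of partner A at B3LYP-D3(BJ)/ma-def2-SVP (with p functions on hydrogen), 6.5 eV.

That settles structure. Energy is what remains, and I need a convention for it. What follows is electronic energy at ωB97M-V/def2-TZVP on geometries from B3LYP-D3(BJ)/ma-def2-SVP (with p functions on hydrogen) in a conductor-like polarizable continuum model of acetonitrile wherever nothing else is named, with each barrier counted from the separated molecules; the geometries were optimised in that medium too.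

What does the climb pay for? I split it between the partners. The electronic distortion energy of partner A at B3LYP-D3(BJ)/ma-def2-SVP (with p functions on hydrogen) in a conductor-like polarizable continuum model of acetonitrile, 0.2 kcal/mol, is smaller than that of partner B, 14.6 kcal/mol. The 0.2 kcal/mol of electronic energy to distort partner A, the 14.6 kcal/mol of electronic energy to distort partner B and the electronic interaction energy of -6.2 kcal/mol between them add up to the barrier of 8.6 kcal/mol in electronic energy above the separated molecules at B3LYP-D3(BJ)/ma-def2-SVP (with p functions on hydrogen) in a conductor-like polarizable continuum model of acetonitrile.

Now the medium, one continuum at a time. Going from the gas phase to a conductor-like polarizable continuum model of dichloromethane at B3LYP-D3(BJ)/ma-def2-SVP (with p functions on hydrogen), both on the geometries optimised in a conductor-like polarizable continuum model of acetonitrile, in electronic energy, lowers the barrier, counted from the separated molecules, by 6.5 kcal/mol. Going from the gas phase to a conductor-like polarizable continuum model of acetonitrile at B3LYP-D3(BJ)/ma-def2-SVP (with p functions on hydrogen), both on the geometries optimised in a conductor-like polarizable continuum model of acetonitrile, in electronic energy, lowers the barrier, counted from the separated molecules, by 7.4 kcal/mol. Going from the gas phase to a conductor-like polarizable continuum model of water at B3LYP-D3(BJ)/ma-def2-SVP (with p functions on hydrogen), both on the geometries optimised in a conductor-like polarizable continuum model of acetonitrile, in electronic energy, lowers the barrier, counted from the separated molecules, by 7.5 kcal/mol.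

Then the whole step, from left side to right side. The calculation arrives at a reaction energy of -18.3 kcal/mol in electronic energy between the separate, relaxed molecules of the two sides at ωB97M-V/def2-TZVP//B3LYP-D3(BJ)/ma-def2-SVP (with p functions on hydrogen) in a conductor-like polarizable continuum model of acetonitrile.

One question is left: how high is the barrier? On the geometries optimised at B3LYP-D3(BJ)/ma-def2-SVP (with p functions on hydrogen), the saddle point's and those of the minima on both sides, the barrier in electronic energy above the separated molecules in a conductor-like polarizable continuum model of acetonitrile comes to 8.6 kcal/mol at B3LYP-D3(BJ)/ma-def2-SVP (with p functions on hydrogen), 9.5 kcal/mol at B3LYP-D3(BJ)/def2-TZVP, 15.0 kcal/mol at M06-2X/def2-TZVP, 14.7 kcal/mol at ωB97X-D/def2-TZVP and 14.6 kcal/mol at ωB97M-V/def2-TZVP. The blind forecast of 22.0 kcal/mol for the barrier in electronic energy above the separated molecules at ωB97M-V/def2-TZVP//B3LYP-D3(BJ)/ma-def2-SVP (with p functions on hydrogen) in a conductor-like polarizable continuum model of acetonitrile lies 7.4 kcal/mol over the calculated value.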